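Question: for the step `C[S@+:5]([CH2-:1])[CH2:2][CH2:9]c1ccc(Cl)cc1>>C[S:5][CH3:1].Clc1ccc([CH:9]=[CH2:2])cc1`, how long are the bonds to H9 at the transition state, what does that transition state look like, and how high is the barrier?

On seeing the structures the forecaster pictured C1 as a carbon with a lone pair and a formal negative charge right beside the positive sulfur S5. The step drawn here, read from left to right, is an alpha',beta elimination of a free sulfonium ylide over five centres, the ylide carbon taking the beta hydrogen, giving an alkene and a sulfide.

The drawing fixes the atoms. S5 carries a methyl group, C1 and C2. C2 is joined to C9, and C9 carries H9 and the para-chlorophenyl ring. In the drawn reaction H9-C1 forms, H9-C9 breaks and C2-S5 breaks, while C9-C2 rises to a double bond. On the right stand a sulfide whose sulfur carries two methyl groups, C1 now being one of them, and an alkene that keeps the ring on C9.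

The forecaster reasoned that C1 would reach across and pull H9 off C9. It pictured the electrons left on C9 collapsing into the new double bond to C2. It argued that a chain holding all these atoms should reach that arrangement easily. The forecaster thought that the aryl ring should stabilize any negative charge on C9 as the proton departed, and that the chloro substituent should add a little to that. It assumed that the positive sulfur would be a good leaving group once C2 began to separate. The forecaster inferred that a neutral sulfide and a conjugated alkene should lie far below the charge-separated ylide in energy. The forecaster concluded that the transition state should be early because the reactant should be high in energy and the step strongly downhill. It expected H9 to be displaced only modestly from C9 at that point, with the new bond to C1 still long. The forecaster argued that the gas phase would offer no solvation to hold the charges apart. It reasoned that an intramolecular step should avoid an entropy penalty. From these points the forecaster inferred a figure for the barrier and a figure for each of the two bonds to H9.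

Now the lengths, starting at the benzylic carbon. The calculation starts from an H9-C9 distance of 1.10 Å at the reactant end of the path. Next comes an H9-C9 distance of 1.24 Å at the transition state. The forecast of 1.30 Å for H9-C9 is 0.06 Å longer than the calculated value and counts as a hit.

The partner bond is the one that H9 makes to the ylide carbon. Here the optimised structure has an H9-C1 distance of 1.66 Å. The forecast of 1.50 Å for H9-C1 is 0.16 Å shorter than the calculated value. The same bond ends with an H9-C1 distance of 1.10 Å at the product end of the path. For the sulfur side, the computed structures have a C2-S5 distance of 1.89 Å at the reactant end of the path and a C2-S5 distance of 2.23 Å at the transition state.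

Next come the charges and the bond orders. The bond orders are of Wiberg's kind, in the IAO basis and the charges are IAO charges, at B3LYP-D3(BJ)/def2-SVP. The path opens with C1 with a charge of -0.82 e at the reactant end of the path and S5 with a charge of 0.74 e. It continues with C1 with a charge of -0.65 e at the transition state and S5 with a charge of 0.52 e. Alongside these stand H9 with a charge of 0.14 e at the reactant end of the path and H9 with a charge of 0.14 e at the transition state.

Among the bonds, the calculation has a bond order of 0.30 for H9-C1, a bond order of 0.63 for H9-C9 and a bond order of 0.51 for C2-S5. The link between the two alkene carbons carries a bond order of 1.21 for C9-C2. Along the path, H9-C1 stands at 30% of its change in bond order, H9-C9 stands at 32% of its change in bond order and C2-S5 stands at 36% of its change in bond order. H9-C9 and H9-C1 are about equally far along at the transition state. On average the three forming and breaking bonds stand at 33% of their change in bond order at the transition state, with a synchronicity of 0.95 at the transition state. On where the saddle point lies along the path: the blind forecast that the transition state would be early holds: the saddle point is early.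

What remains is the energy of the step. The level is ωB97M-V/def2-TZVP//B3LYP-D3(BJ)/def2-SVP in the gas phase and the energies are given in free energy (low modes after Grimme, 1 atm), unless something else is named; a barrier is counted from the minimum at the reactant end of the path. The step has a reaction energy in free energy (low modes after Grimme, 1 atm) between the minima at the two ends of the path at ωB97M-V/def2-TZVP//B3LYP-D3(BJ)/def2-SVP in the gas phase that comes to -35.3 kcal/mol.

Last comes the climb to the saddle point. With the saddle point and the minima on both sides kept as optimised at B3LYP-D3(BJ)/def2-SVP, the barrier in free energy (low modes after Grimme, 1 atm) above the minimum at the reactant end of the path in the gas phase comes to 7.4 kcal/mol at B3LYP-D3(BJ)/def2-SVP, 9.6 kcal/mol at B3LYP/6-31G(d), 7.9 kcal/mol at B3LYP-D3(BJ)/6-31G(d), 11.6 kcal/mol at ωB97X-D/6-311+G(d,p) and 15.8 kcal/mol at ωB97M-V/def2-TZVP. The blind forecast of 18.0 kcal/mol for the barrier in free energy (low modes after Grimme, 1 atm) above the minimum at the reactant end of the path at ωB97M-V/def2-TZVP//B3LYP-D3(BJ)/def2-SVP in the gas phase lies 2.2 kcal/mol over the calculated value.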